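On seeing `O=[c:8]1[o:9][c:5](-c2ccc(C(F)(F)F)o2)[n:2][s:1]1>>O=[C:8]=[O:9].FC(F)(F)c1ccc([C:5]#[N+:2][S-:1])o1`, the forecaster thought of a ring coming open. As drawn, from left to right, this step is a loss of carbon dioxide from a 1,3,4-oxathiazol-2-one to a nitrile sulfide. I take the drawing next, atom by atom. The ring has five atoms: S1, N2, C5, O9 and C8. C8 carries the carbonyl oxygen. C5 carries a furan ring, and that furan bears a trifluoromethyl group. Two bonds break: C5-O9 and S1-C8. No new connection appears between any two atoms. C8 and O9 leave together in carbon dioxide. C5, N2 and S1 stay on the furan as a chain. That chain is drawn with a triple bond between C5 and N2, a plus charge on N2 and a minus charge on S1.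

Now I walk the forecaster's line, one step at a time. What would the climb cost? The forecaster reasoned that bond breaking alone would have to pay for it. It thought that opening the ring would give something back. It expected carbon dioxide and the new triple bond to give back a good deal too. The furan should help the dipole slightly and should trim the barrier a little. The forecaster judged the height of the barrier from that balance.

Then the two lengths. The forecaster judged S1-C8 to be the weaker of the two bonds. It reasoned that sulfur would form long, soft bonds. It also expected the carbonyl carbon to relax toward its linear product shape once released. C5-O9 was thought to stay partly held by conjugation between the ring oxygen and the developing nitrile carbon. So S1-C8 should be stretched considerably further than C5-O9 at the top of the climb.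

And the look of that top? The forecaster reasoned that both bonds would be well broken there. It thought that the carbon dioxide fragment would still be bent and that the nitrile bond would not yet be triple. It concluded that the transition state would sit midway between reactant and product.

Now the calculation. The path has a single stage, and its saddle point has a single imaginary frequency of 455i cm-1.

I begin with the bond between the ring carbon and the ring oxygen. The optimised ring has C5-O9 at 1.36 Å at the reactant end of the path. The structure at the top then has C5-O9 at 2.01 Å at the transition state. The forecast of 1.85 Å for C5-O9 came out 0.16 Å too short.

I turn to the sulfur end of the ring. The optimised ring has S1-C8 at 1.80 Å at the reactant end of the path. The structure at the top then has S1-C8 at 2.25 Å at the transition state. The forecast of 2.35 Å for S1-C8 came out 0.10 Å too long, which counts as a hit. But the guess that S1-C8 would be stretched considerably further than C5-O9 does not hold: C5-O9 has lengthened more.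

How high is the climb? Barriers are counted from the minimum at the reactant end of the path; unless something else is named they are given in electronic energy with zero-point energy, in the gas phase, at PBE0-D3(BJ)/def2-TZVP//B3LYP-D3(BJ)/def2-SVP. With the saddle point and the minima on both sides kept as optimised at B3LYP-D3(BJ)/def2-SVP, the barrier in electronic energy with zero-point energy above the minimum at the reactant end of the path in the gas phase comes to 33.8 kcal/mol at B3LYP-D3(BJ)/def2-SVP, 41.5 kcal/mol at M06-2X/def2-TZVP, 40.2 kcal/mol at PBE0-D3(BJ)/def2-SVP, 41.1 kcal/mol at ωB97X-D/def2-SVP and 41.7 kcal/mol at PBE0-D3(BJ)/def2-TZVP. The blind forecast of 33.0 kcal/mol for the barrier in electronic energy with zero-point energy above the minimum at the reactant end of the path at PBE0-D3(BJ)/def2-TZVP//B3LYP-D3(BJ)/def2-SVP in the gas phase came out 8.7 kcal/mol too low.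

What about the far end of the path? There the calculation arrives at a reaction energy in electronic energy with zero-point energy between the minima at the two ends of the path at PBE0-D3(BJ)/def2-TZVP//B3LYP-D3(BJ)/def2-SVP in the gas phase that comes to 15.2 kcal/mol.

I check the surroundings once. Going from the gas phase to the SMD (solvation model based on density) continuum model of acetonitrile at B3LYP-D3(BJ)/def2-SVP, in electronic energy, moves the barrier, counted from the reactant at its lowest located minimum, by 0.1 kcal/mol, which counts as about the same. Going from the gas phase to the SMD (solvation model based on density) continuum model of toluene at B3LYP-D3(BJ)/def2-SVP, in electronic energy, moves the barrier, counted from the reactant at its lowest located minimum, by 0.2 kcal/mol, which counts as about the same.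

How far have the bonds come? By bond order is meant the Wiberg bond order in the IAO basis, by charge the IAO charge, at B3LYP-D3(BJ)/def2-SVP. I count a C5-O9 bond order of 0.29 at the transition state and an S1-C8 bond order of 0.49. I also count a C5-N2 bond order of 2.20 and a C8-O9 bond order of 1.55.

The charges come next. I read a charge of 0.36 e on S1 at the reactant end of the path and a charge of 0.11 e on S1 at the transition state. Beside that stand a charge of 0.37 e on C8 at the reactant end of the path and a charge of 0.52 e on C8 at the transition state. Then come a charge of -0.30 e on O9 at the reactant end of the path and a charge of -0.42 e on O9 at the transition state.

Now the motion across the top. Of the stretching of the two breaking bonds in the imaginary mode, C5-O9 makes up 59%.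

I put the bonds on a scale from reactant to product. C5-O9 has covered 72% of the way to its product bond order at the transition state. S1-C8 has covered 53% of the way to its product bond order. The two breaking bonds have made 63% of their change in bond order on average. At the transition state, C5-O9 is further along than S1-C8. The blind forecast that the transition state would be central does not hold: the transition state is late.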